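The ring in which the bonds change at the saddle point has five atoms, and the labels on the reaction as drawn mark them: `CC(C)(C)[N+:8](=[CH2:2])[O-:6].O=C[CH:7]=[CH2:9]>>CC(C)(C)[N:8]1[CH2:2][C@@H:7](C=O)[CH2:9][O:6]1`. C2, N8 and O6 belong to `[CH2:2]=[N+:8]([O-:6])C(C)(C)C`; C7 and C9 belong to `[CH2:9]=[CH:7]C=O`. Two bonds form, C2-C7 and O6-C9. C2-N8 drops to a single bond, and C7-C9 drops to a single bond. The drawn product has a five-membered ring of N8, C2, C7, C9 and O6, with the formyl group on C7 and the tert-butyl group on N8. As drawn, from left to right, this step is a 1,3-dipolar cycloaddition of a nitrone to an alkene. The case discussed here is a single saddle point, which is exo and has the formyl group s-trans to the reacting C7-C9 double bond.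

This saddle point and the minima on both sides were optimised at B3LYP-D3(BJ)/def2-SVP. Every other level in this discussion is a single point on those optimised structures. Several questions are open. How high is the barrier at the level of the optimisation? How far does that number differ at each of the other levels? What does the dispersion term contribute? And how much energy separates the two sides of the step? Unless the sentence names something else, read every energy as electronic energy at B3LYP-D3(BJ)/def2-SVP in the gas phase and every barrier as measured from the separated molecules.

The shifts come before the barriers, beginning with the dispersion term. At B3LYP-D3(BJ)/def2-SVP, in electronic energy, the D3(BJ) dispersion term lowers the barrier, counted from the separated molecules, by 7.6 kcal/mol. For the first of the other functionals on these structures, from B3LYP-D3(BJ)/def2-SVP to M06-2X/6-31G(d)//B3LYP-D3(BJ)/def2-SVP the barrier, counted from the separated molecules, moves by 0.4 kcal/mol: the two values count as about the same; both barriers are in electronic energy in the gas phase. For the next single point, from B3LYP-D3(BJ)/def2-SVP to PBE0-D3(BJ)/def2-TZVP//B3LYP-D3(BJ)/def2-SVP the barrier, counted from the separated molecules, rises by 1.3 kcal/mol; both barriers are in electronic energy in the gas phase. Two further single points remain, and they are taken in turn. In the one case, from B3LYP-D3(BJ)/def2-SVP to ωB97M-V/def2-TZVP//B3LYP-D3(BJ)/def2-SVP the barrier, counted from the separated molecules, rises by 4.2 kcal/mol; both barriers are in electronic energy in the gas phase. In the other, from B3LYP-D3(BJ)/def2-SVP to ωB97X-D/6-311+G(d,p)//B3LYP-D3(BJ)/def2-SVP the barrier, counted from the separated molecules, rises by 4.3 kcal/mol; both barriers are in electronic energy in the gas phase.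

Now the barriers themselves, in the same order. The optimisation's own level gives a 4.1 kcal/mol barrier at B3LYP-D3(BJ)/def2-SVP in the gas phase, in electronic energy, above the separated molecules. Beside it stands an 11.7 kcal/mol barrier at B3LYP/def2-SVP//B3LYP-D3(BJ)/def2-SVP in the gas phase, in electronic energy, above the separated molecules. The single points continue with a 4.5 kcal/mol barrier at M06-2X/6-31G(d)//B3LYP-D3(BJ)/def2-SVP in the gas phase, in electronic energy, above the separated molecules. Next in the sequence is a 5.4 kcal/mol barrier at PBE0-D3(BJ)/def2-TZVP//B3LYP-D3(BJ)/def2-SVP in the gas phase, in electronic energy, above the separated molecules. Then comes an 8.3 kcal/mol barrier at ωB97M-V/def2-TZVP//B3LYP-D3(BJ)/def2-SVP in the gas phase, in electronic energy, above the separated molecules. The last of the barriers is an 8.4 kcal/mol barrier at ωB97X-D/6-311+G(d,p)//B3LYP-D3(BJ)/def2-SVP in the gas phase, in electronic energy, above the separated molecules.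

The two sides of the step remain, and the order of levels stays as before. The optimised minima give a -26.5 kcal/mol reaction energy at B3LYP-D3(BJ)/def2-SVP in the gas phase, in electronic energy, between the separate, relaxed molecules of the two sides. Beside it stands a -20.9 kcal/mol reaction energy at B3LYP/def2-SVP//B3LYP-D3(BJ)/def2-SVP in the gas phase, in electronic energy, between the separate, relaxed molecules of the two sides. The single points continue with a -36.3 kcal/mol reaction energy at M06-2X/6-31G(d)//B3LYP-D3(BJ)/def2-SVP in the gas phase, in electronic energy, between the separate, relaxed molecules of the two sides. Next in the sequence is a -30.0 kcal/mol reaction energy at PBE0-D3(BJ)/def2-TZVP//B3LYP-D3(BJ)/def2-SVP in the gas phase, in electronic energy, between the separate, relaxed molecules of the two sides. Then comes a -31.1 kcal/mol reaction energy at ωB97M-V/def2-TZVP//B3LYP-D3(BJ)/def2-SVP in the gas phase, in electronic energy, between the separate, relaxed molecules of the two sides. The last entry is a -29.4 kcal/mol reaction energy at ωB97X-D/6-311+G(d,p)//B3LYP-D3(BJ)/def2-SVP in the gas phase, in electronic energy, between the separate, relaxed molecules of the two sides.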